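In `O=[C:3]=[C:2](Cl)Cl` two chlorine atoms sit on C2, and the neighbouring carbon, C3, carries the oxygen. C2 and C3 are joined by a double bond. In `CC[C:9]#[C:8]CC` a triple bond joins C8 and C9, and each of these two carbons bears an ethyl group.

The whole step is drawn as `O=[C:3]=[C:2](Cl)Cl.CC[C:9]#[C:8]CC>>CC[C:9]1=[C:8](CC)[C:2](Cl)(Cl)[C:3]1=O`. The step drawn here, read from left to right, is a [2+2] cycloaddition of a ketene with an alkyne to a cyclobutenone.

Reading the two sides against each other, C2-C8 and C3-C9 are the two new bonds. The ring in the drawn product has four carbon atoms, with the oxygen on C3 and both chlorine atoms on C2. C2-C3 drops to a single bond, and C9-C8 is drawn triple on the left and double on the right.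

Where do the structures of this step come from? The saddle point and the minima on both sides were optimised at B3LYP-D3(BJ)/def2-SVP, in gas phase. Every other level here is a single point on those geometries. That leaves three questions. How high is the saddle point? What do the other levels give for it? And how far does each of them stand from the starting value?

For everything that comes next, unless something else is named, barriers are counted from the separated molecules and given in electronic energy, in the gas phase, at B3LYP-D3(BJ)/def2-SVP. The starting value is a barrier that comes to 4.3 kcal/mol above the separated molecules, in electronic energy at B3LYP-D3(BJ)/def2-SVP in the gas phase.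

Two levels differ from this one in basis set alone. The first of them yields a barrier that comes to 2.3 kcal/mol above the separated molecules, in electronic energy at B3LYP-D3(BJ)/6-31G(d)//B3LYP-D3(BJ)/def2-SVP in the gas phase. The second brings a barrier that comes to 6.9 kcal/mol above the separated molecules, in electronic energy at B3LYP-D3(BJ)/def2-TZVP//B3LYP-D3(BJ)/def2-SVP in the gas phase.

Two levels with other functionals remain. One of them arrives at a barrier that comes to 10.0 kcal/mol above the separated molecules, in electronic energy at ωB97M-V/def2-TZVP//B3LYP-D3(BJ)/def2-SVP in the gas phase. The other one gives a barrier that comes to 8.1 kcal/mol above the separated molecules, in electronic energy at ωB97X-D/6-311+G(d,p)//B3LYP-D3(BJ)/def2-SVP in the gas phase.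

What lies between the two sides of the step as a whole? On the same structures, the calculation starts from a reaction energy that comes to -61.5 kcal/mol between the separate, relaxed molecules of the two sides, in electronic energy at B3LYP-D3(BJ)/def2-SVP in the gas phase. The two basis-set variations come to a reaction energy that comes to -63.2 kcal/mol between the separate, relaxed molecules of the two sides, in electronic energy at B3LYP-D3(BJ)/6-31G(d)//B3LYP-D3(BJ)/def2-SVP in the gas phase and to a reaction energy that comes to -53.9 kcal/mol between the separate, relaxed molecules of the two sides, in electronic energy at B3LYP-D3(BJ)/def2-TZVP//B3LYP-D3(BJ)/def2-SVP in the gas phase. With the other functionals, the series goes on with a reaction energy that comes to -58.4 kcal/mol between the separate, relaxed molecules of the two sides, in electronic energy at ωB97M-V/def2-TZVP//B3LYP-D3(BJ)/def2-SVP in the gas phase. It closes with a reaction energy that comes to -62.4 kcal/mol between the separate, relaxed molecules of the two sides, in electronic energy at ωB97X-D/6-311+G(d,p)//B3LYP-D3(BJ)/def2-SVP in the gas phase.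

That leaves the barriers against the starting value, taken in the same order. For the first basis-set variation, from B3LYP-D3(BJ)/def2-SVP to B3LYP-D3(BJ)/6-31G(d)//B3LYP-D3(BJ)/def2-SVP the barrier, counted from the separated molecules, falls by 2.0 kcal/mol; both barriers are in electronic energy in the gas phase. For the second, from B3LYP-D3(BJ)/def2-SVP to B3LYP-D3(BJ)/def2-TZVP//B3LYP-D3(BJ)/def2-SVP the barrier, counted from the separated molecules, rises by 2.6 kcal/mol; both barriers are in electronic energy in the gas phase. Turning to the other functionals, from B3LYP-D3(BJ)/def2-SVP to ωB97M-V/def2-TZVP//B3LYP-D3(BJ)/def2-SVP the barrier, counted from the separated molecules, rises by 5.7 kcal/mol; both barriers are in electronic energy in the gas phase. For the remaining level, from B3LYP-D3(BJ)/def2-SVP to ωB97X-D/6-311+G(d,p)//B3LYP-D3(BJ)/def2-SVP the barrier, counted from the separated molecules, rises by 3.8 kcal/mol; both barriers are in electronic energy in the gas phase.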